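What sits on and next to the atoms that react? In the bicycle `CO[C@:1]12[CH:7]=[CH:6][C@H:9]([O:11][C:5]1=O)[CH:3]=[C:10]2C(F)(F)F`, the bridgehead carbon C1 bears a methoxy group. Its neighbour C5 is a carbonyl carbon, joined to C1 and to the ring oxygen O11. The other bridgehead, C9, carries one hydrogen and is joined to O11, C6 and C3. On the other side of C1 stands C10, which bears the trifluoromethyl group and is double-bonded to C3, a carbon with one hydrogen. C7, also next to C1, is double-bonded to C6, and each of these two carbons has one hydrogen.

How are these atoms linked? Three bridges of two atoms each run between the bridgeheads C1 and C9: C7 and C6, C10 and C3, C5 and O11. Any two of the bridges close a six-membered ring with the bridgeheads.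

What is the step as drawn? The reaction is `CO[C@:1]12[CH:7]=[CH:6][C@H:9]([O:11][C:5]1=O)[CH:3]=[C:10]2C(F)(F)F>>CO[c:1]1[cH:7][cH:6][cH:9][cH:3][c:10]1C(F)(F)F.O=[C:5]=[O:11]`.

As drawn, from left to right, this step is a retro-Diels-Alder loss of carbon dioxide from the bicyclic adduct of a 2-pyrone and an alkyne.

Which bonds break? Two do, C1-C5 and C9-O11, and the drawing shows none forming between atoms that were apart. C1-C5 joins the bridgehead with the methoxy group to the carbonyl carbon. C9-O11 joins the bridgehead with the hydrogen to the ring oxygen. Both lie in the bridge of C5 and O11, and each bridgehead loses one of its links to that bridge.

What becomes of that bridge? It leaves as `O=[C:5]=[O:11]`. In this molecule O11-C5 rises to a double bond, beside the carbonyl bond that C5 has from the start.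

What remains of the bicycle? The six carbons C1, C7, C6, C9, C3 and C10 stay in their ring and make up `CO[c:1]1[cH:7][cH:6][cH:9][cH:3][c:10]1C(F)(F)F`, a benzene ring. The methoxy group stays on C1 and the trifluoromethyl group on C10, and these two carbons are ring neighbours. C9 keeps its hydrogen, as do C3, C6 and C7.

How do the ring bonds change as drawn? C1-C7, C1-C10, C6-C9 and C9-C3 gain double-bond character. C7-C6 and C10-C3, drawn double in the bicycle, become bonds of the benzene ring.

How far a bond has come means the share that it has made of its change in Wiberg bond order between the path's two ends; energies are electronic, at B3LYP-D3(BJ)/def2-SVP, in the gas phase, counted from the minimum at the reactant end of the path. The step has a barrier of 12.8 kcal/mol and a reaction energy of -61.1 kcal/mol. At the saddle point C1-C5 measures 1.82 Å (bond order 0.57) and C9-O11 measures 1.84 Å (bond order 0.50).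

39%: so far, on the mean, the two breaking bonds have come at the saddle point; over 372 steps of the class, computed alike, the median is 39%, and the middle eight tenths run from 36% to 41%: this step lies inside that span. Up to a reaction energy of -53.4 kcal/mol, their median, these steps make up the more downhill half, with saddle points at a median of 39%; the other half at 39%: within a point of each other: in this class the two halves do not part; this step is of the more downhill half. Its class beside two others computed alike, in the order of their median reaction energies; each gives that median and the median of how far the bonds have come at the saddle points: this step's class, 372 steps: -53.4 kcal/mol, 39%; a rearrangement of an isocyanide to a nitrile, 195 steps: -19.3 kcal/mol, 61%; a sulfoxide syn elimination, 70 steps: +1.4 kcal/mol, 50%. In 0 of every 100 steps of this step's class the bond that stands in C1-C5's place is further along at the saddle point than the one in C9-O11's, in 83 the other way round; in 17 the two are level or no call can be made; for this step no call can be made. Eight of ten or more of the steps of this step's class keep within 3 points of its median; allow for as much on a next step of the class. At the more reliable ωB97M-V/def2-TZVP the median reaction energy for the sulfoxide syn elimination would be about +10 kcal/mol in place of +1.4 kcal/mol.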